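`C[C:4](=[O:7])[O:1][CH2:2][CH2:3]c1ncco1>>C[C:4]([OH:7])=[O:1].c1coc([CH:3]=[CH2:2])n1`

`C[C:4](=[O:7])[O:1][CH2:2][CH2:3]c1cccc(Cl)c1>>C[C:4]([OH:7])=[O:1].Clc1cccc([CH:3]=[CH2:2])c1`

The two reactions shown share their class: either one, taken from left to right as drawn, is an ester pyrolysis (syn elimination of an acid from a carboxylic or carbonic ester).

The same named atoms do the work in both reactions: C4 is the carbonyl carbon of the acetate, O7 its doubly bonded oxygen, O1 the ester oxygen, C2 the methylene on O1, and C3 the neighbouring carbon that carries H3. On the left-hand side of the oxazol-2-yl member stands one molecule, an acetate ester; on its right-hand side stand two, acetic acid and an alkene. The 3-chlorophenyl member has the same layout, with its own ester on the left and its own alkene on the right. In both, the right-hand side has a new H3-O7 bond, while H3-C3 and C2-O1 are gone. C3-C2 rises to a double bond, O1-C4 rises to a double bond, and C4-O7 drops to a single bond. The one group changed is the group on C3: oxazol-2-yl in one member, 3-chlorophenyl in the other. On each side of each reaction it sits directly on C3, an atom whose bonds change. On the left-hand side it shares C3 with H3 and C2; on the right-hand side it stands on one end of the new double bond. The chlorine of the 3-chlorophenyl group lies further off, on the ring.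

Neither kind of energy has structures of its own: structures and harmonic frequencies are those of B3LYP-D3(BJ)/def2-SVP; reaction energies are ranked with their signs, the more negative being the lower, and not ranked at 1.0 kcal/mol or less apart; the reaction energies compared come from the single level B3LYP-D3(BJ)/def2-SVP, for the gas phase; one definition serves both members: right-hand side less left-hand side, taken between the separate, relaxed molecules of the two sides; the conditions behind a free energy are an ideal gas at 1 atm for each molecule, and 298.15 K; both reactions split one molecule into two; the entropy gained with the new free motion enters only the free energy, with a minus sign.

In electronic energy, 17.4 kcal/mol is computed as the reaction energy of the oxazol-2-yl member, 19.0 kcal/mol as that of the 3-chlorophenyl member, so that the oxazol-2-yl member lies 1.6 kcal/mol lower.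

The oxazol-2-yl member's reaction energy in free energy amounts to 2.8 kcal/mol, the 3-chlorophenyl member's to 3.2 kcal/mol: too close to call, the difference being 0.4 kcal/mol.

On paper, the 3-chlorophenyl member's reaction forwards and the oxazol-2-yl member's backwards add up to an exchange, whose energy is the 3-chlorophenyl member's reaction energy less the oxazol-2-yl member's.

The oxazol-2-yl member's reaction energy shifts by -14.6 kcal/mol between electronic energy and free energy; the 3-chlorophenyl member's shifts by -15.8 kcal/mol; with its sign, the difference is +1.6 kcal/mol before and +0.4 kcal/mol after the change, 1.2 kcal/mol apart.

In this class, where 156 pairs of 168 reactions are counted, the median shift of a reaction energy is 14.8 kcal/mol in size, the median change of a difference 0.5 kcal/mol; eight in ten differences change by 1.0 kcal/mol or less; of 87 pairs with a lower member in electronic energy, that member is still the lower in free energy in 72, the other one in none, and the call is too close in 15; this pair was itself counted.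

For a pair of the class that was not counted, no correction is applied: the difference in electronic energy is taken over in free energy, and eight times out of ten that misses by 1.0 kcal/mol or less; of the 87 ranked pairs the ranking survives in 72; the 0.5 kcal/mol of a difference compares with 14.8 kcal/mol for a reaction energy on its own: at least double; agreement between the two settings is counted; the accuracy of the harmonic treatment is a separate matter.

This pair's own difference changes by 1.2 kcal/mol between the two settings, outside the rule's 1.0 kcal/mol; in electronic energy the lower reaction energy belongs to the oxazol-2-yl member; in free energy the call is too close.

How often such an estimate holds was counted on some computed cases of the class; for further cases it may hold less often.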